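The forecaster thought of charge on seeing this step: `COc1ccc(/C=N/n2c(C(F)(F)F)nn(C[N:5]3CCN(c4nccc(C)n4)CC3)c2=S)cc1.[CH3:7][Cl:2]>>COc1ccc(/C=N/n2c(C(F)(F)F)nn(C[N+:5]3([CH3:7])CCN(c4nccc(C)n4)CC3)c2=S)cc1.[Cl-:2]`. The step drawn here, read from left to right, is a displacement of halide from an alkyl halide by a tertiary amine. What can be read off the drawing? N5 belongs to a six-membered ring and has three bonds to carbon. Its methylene group links it to a ring nitrogen of a five-membered ring, and that ring bears the trifluoromethyl group and a carbon-sulfur double bond. C7 carries three hydrogens and Cl2. N5-C7 forms and C7-Cl2 breaks. In the product N5 has four bonds to carbon and a formal positive charge, and Cl2 stands alone as chloride.

What has to be known, then? There are two things: how high the barrier is, and how long the two changing bonds are at the transition state. The forecaster reasoned that two neutral partners must become a separated charge pair. It argued that nothing around them would solvate the developing charges. The forecaster concluded that the transition state would have to pay for the separation through attraction between the incipient cation and chloride. The forecaster judged the lone pair on N5 less available because the methylene group is attached to an electron-poor ring. That pull was expected to add to the barrier. The large polarizable substrate was expected to give some stabilisation in return. The forecaster expected C7-Cl2 to be stretched well beyond its normal length. N5-C7 should be fairly short at the transition state.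

Before any energy can be weighed, its meaning must be fixed: unless the sentence names something else, read every energy as free energy (low modes after Grimme, 1 atm) from OrbMol v2 in the gas phase and every barrier as measured from the complex of the two partners. The neural network potential OrbMol v2 stands in for ωB97M-V/def2-TZVPD throughout; only one starting conformer was followed.

How high is the step? The calculation arrives at a barrier that comes to 36.5 kcal/mol. The blind forecast of 28.0 kcal/mol for the barrier lies 8.5 kcal/mol under the calculated value.

Has charge moved between the partners, and how far have the two bonds changed? The bond orders are of Wiberg's kind from GFN2-xTB and the charges are GFN2-xTB charges, on the potential's geometries. On the charge, the substrate has given up charge at the transition state, and the chloromethane has taken up charge at the transition state. The two changing bonds show an N5-C7 bond order of 0.42 at the transition state and a C7-Cl2 bond order of 0.50.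

What do the lengths add? For yardsticks, take C7-Cl2 measuring 1.78 Å at the reactant end of the path and N5-C7 measuring 1.53 Å at the product end of the path. The calculation has C7-Cl2 measuring 2.35 Å at the transition state. The forecast of 2.40 Å for C7-Cl2 is 0.05 Å longer than the calculated value and counts as a hit. The optimised structure has N5-C7 measuring 1.89 Å. The forecast of 2.00 Å for N5-C7 is 0.11 Å longer than the calculated value and counts as a hit.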